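`CS[C:5](=[S:2])[O:8][c:3]1cccc(C(=O)C(F)(F)F)c1`

Which bonds have to be made and broken in this step, and what stands on each side of it?

The bond C3-S2 has to be made and the bond C3-O8 has to be broken in `CS[C:5](=[S:2])[O:8][c:3]1cccc(C(=O)C(F)(F)F)c1>>CS[C:5]([S:2][c:3]1cccc(C(=O)C(F)(F)F)c1)=[O:8]`.

The step drawn here, read from left to right, is a 1,3 shift of an aryl group from oxygen to sulfur in O-aryl thiono compounds.

Start on the left with `CS[C:5](=[S:2])[O:8][c:3]1cccc(C(=O)C(F)(F)F)c1`, a dithiocarbonate. Its central carbon, C5, bears no hydrogen and has three partners: S2 through a double bond, O8 through a single bond, and the sulfur of a methylthio group through a single bond. O8 is the bridge from C5 to C3, a carbon of a benzene ring, and S2 is bonded to C5 alone. Both ring neighbours of C3 carry hydrogen. The ring has one further substituent, a trifluoroacetyl group, meta to C3: a ketone carbonyl whose carbon bears a trifluoromethyl group.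

Now the right side, `CS[C:5](=[O:8])[S:2][c:3]1cccc(C(=O)C(F)(F)F)c1`, also a dithiocarbonate, with a carbonyl in place of the thiocarbonyl. C3-S2 is the new bond, and C3-O8 is gone. S2 now bridges C5 and the ring, and O8 is bonded to C5 alone. C5-S2 drops to a single bond, and O8-C5 rises to a double bond. On this side C5 has two sulfur partners and one oxygen partner.

The comparison is of electronic energies in the gas phase; reaction energies are differences between the reactant and the product, each at its lowest located minimum; the geometries come from B3LYP-D3(BJ)/def2-SVP and stay the same at both levels. This step's reaction energy is -13.2 kcal/mol at B3LYP-D3(BJ)/def2-SVP and -14.8 kcal/mol at ωB97M-V/def2-TZVP; that is a shift of -1.6 kcal/mol. Within the class, over 253 counted steps, the shift has its median at -1.4 kcal/mol; -1.9 kcal/mol to -1.0 kcal/mol holds eight of ten; this step is among those counted and lies inside that span. Given a further step of the class, take 1.4 kcal/mol off the value at B3LYP-D3(BJ)/def2-SVP, and the result estimates that step's reaction energy at ωB97M-V/def2-TZVP, give or take 0.5 kcal/mol, that span's farthest reach from its median; the margin is on the shift between the two levels alone, not on how accurate either level is. This step by the rule: -13.2 kcal/mol less 1.4 kcal/mol comes to -14.6 kcal/mol, against -14.8 kcal/mol at ωB97M-V/def2-TZVP, a gap of 0.2 kcal/mol, inside the margin; if the 1.4 kcal/mol is left out, the gap comes to 1.6 kcal/mol.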